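`[H]/N=C(/N)[CH2:4][CH:9](N)[C-:1]=[NH2+:7]`

Notes to self on this shift. Bonds that change as drawn: C4-C1 forms and C4-C9 breaks. In the reactant `[H]/N=C(/N)[CH2:4][CH:9](N)[C-:1]=[NH2+:7]` the methylene C4 hangs on C9, the carbon that also carries an amino group and one hydrogen. C9 is bonded to C1, which is drawn with a negative formal charge and a double bond to N7, drawn as a positively charged nitrogen with two hydrogens. In the product `[H]/N=C(/N)[CH2:4]/[C:1]([NH2:7])=[CH:9]/N` the methylene C4 hangs on C1 and all formal charges are gone. As drawn, C1-N7 drops to a single bond and C1-C9 rises to a double bond. So the whole amidine-bearing methylene arm moves from one carbon to its neighbour, and C4, C9 and C1 are the reacting atoms; at the saddle point they form a ring of three atoms.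

Questions for later: how high is the climb for moving a carbon substituent across like this? How much does the number move when the level is changed on the same structures? What does the reaction energy do across the levels?

Convention before any number: unless something else is named, an energy here is an electronic energy at B3LYP-D3(BJ)/def2-SVP in the gas phase, and a barrier is counted from the minimum at the reactant end of the path. The saddle point and both minima were optimised there, and the calculation gives a barrier in electronic energy above the minimum at the reactant end of the path at B3LYP-D3(BJ)/def2-SVP in the gas phase that comes to 32.7 kcal/mol. The matching energy of reaction is a reaction energy in electronic energy between the minima at the two ends of the path at B3LYP-D3(BJ)/def2-SVP in the gas phase that comes to -35.4 kcal/mol.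

Now the single points, one level at a time. Taking away the dispersion correction, the calculation gives a barrier in electronic energy above the minimum at the reactant end of the path at B3LYP/def2-SVP//B3LYP-D3(BJ)/def2-SVP in the gas phase that comes to 33.1 kcal/mol. Against the starting number, in electronic energy in the gas phase, the change from B3LYP-D3(BJ)/def2-SVP to B3LYP/def2-SVP//B3LYP-D3(BJ)/def2-SVP moves the barrier, counted from the minimum at the reactant end of the path, by 0.4 kcal/mol, which counts as about the same. The ends of the path are then separated by a reaction energy in electronic energy between the minima at the two ends of the path at B3LYP/def2-SVP//B3LYP-D3(BJ)/def2-SVP in the gas phase that comes to -36.3 kcal/mol.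

Next level, where the calculation gives a barrier in electronic energy above the minimum at the reactant end of the path at M06-2X/def2-TZVP//B3LYP-D3(BJ)/def2-SVP in the gas phase that comes to 33.8 kcal/mol. Here in electronic energy in the gas phase, the change from B3LYP-D3(BJ)/def2-SVP to M06-2X/def2-TZVP//B3LYP-D3(BJ)/def2-SVP raises the barrier, counted from the minimum at the reactant end of the path, by 1.1 kcal/mol. Alongside it stands a reaction energy in electronic energy between the minima at the two ends of the path at M06-2X/def2-TZVP//B3LYP-D3(BJ)/def2-SVP in the gas phase that comes to -35.2 kcal/mol.

For the remaining level the calculation gives a barrier in electronic energy above the minimum at the reactant end of the path at ωB97M-V/def2-TZVP//B3LYP-D3(BJ)/def2-SVP in the gas phase that comes to 35.3 kcal/mol. It comes with a reaction energy in electronic energy between the minima at the two ends of the path at ωB97M-V/def2-TZVP//B3LYP-D3(BJ)/def2-SVP in the gas phase that comes to -33.3 kcal/mol. For the comparison with the geometry's own level, in electronic energy in the gas phase, the change from B3LYP-D3(BJ)/def2-SVP to ωB97M-V/def2-TZVP//B3LYP-D3(BJ)/def2-SVP raises the barrier, counted from the minimum at the reactant end of the path, by 2.6 kcal/mol.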